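In `C[C@@]1(CO)C[C@@H:4]2[CH:2]=[CH:7][C@H:3]1[N:6]=[N:9]2` a nitrogen-nitrogen double bond bridges C3 and C4, with N6 on C3 and N9 on C4. C3 stands next to a ring carbon that carries a methyl group and a hydroxymethyl group, while C4 stands next to a ring methylene. C2 is bonded to C4 and C7 to C3, and C7-C2 is drawn double.

The step as drawn is `C[C@@]1(CO)C[C@@H:4]2[CH:2]=[CH:7][C@H:3]1[N:6]=[N:9]2>>C[C@@]1(CO)C[CH:4]=[CH:2][CH:7]=[CH:3]1.[N:9]#[N:6]`. As drawn, from left to right, this step is a retro-Diels-Alder loss of dinitrogen from the bridged adduct of an azine and an alkene or allene. Two bonds break, C4-N9 and N6-C3. C4-C2 rises to a double bond, C3-C7 rises to a double bond, N6-N9 rises to a triple bond, and C7-C2 drops to a single bond.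

How high is the saddle point of this step, and where do the products lie? The saddle point and the minima on both sides were optimised at B3LYP-D3(BJ)/def2-SVP, and each further level here is a single point on those structures. The setting, unless another is named: electronic energy, B3LYP-D3(BJ)/def2-SVP, the gas phase, with a barrier measured from the reactant at its lowest located minimum. The calculation puts the step at a barrier that comes to 7.9 kcal/mol in electronic energy above the reactant at its lowest located minimum at B3LYP-D3(BJ)/def2-SVP in the gas phase. Alongside it stands a reaction energy that comes to -34.7 kcal/mol in electronic energy between the separate, relaxed molecules of the two sides at B3LYP-D3(BJ)/def2-SVP in the gas phase.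

What happens to these two numbers with another basis set on the same structures? The single point at B3LYP-D3(BJ)/def2-TZVP yields a barrier that comes to 5.7 kcal/mol in electronic energy above the reactant at its lowest located minimum at B3LYP-D3(BJ)/def2-TZVP//B3LYP-D3(BJ)/def2-SVP in the gas phase. For the two sides of the step it yields a reaction energy that comes to -41.5 kcal/mol in electronic energy between the separate, relaxed molecules of the two sides at B3LYP-D3(BJ)/def2-TZVP//B3LYP-D3(BJ)/def2-SVP in the gas phase. With B3LYP-D3(BJ)/def2-SVP as the reference, B3LYP-D3(BJ)/def2-TZVP//B3LYP-D3(BJ)/def2-SVP gives a barrier, counted from the reactant at its lowest located minimum, that is 2.2 kcal/mol lower, in electronic energy in the gas phase.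

What does PBE0-D3(BJ)/def2-SVP make of the step, with the original basis set kept? Its single point comes out with a barrier that comes to 11.4 kcal/mol in electronic energy above the reactant at its lowest located minimum at PBE0-D3(BJ)/def2-SVP//B3LYP-D3(BJ)/def2-SVP in the gas phase. The products then stand at a reaction energy that comes to -26.4 kcal/mol in electronic energy between the separate, relaxed molecules of the two sides at PBE0-D3(BJ)/def2-SVP//B3LYP-D3(BJ)/def2-SVP in the gas phase. With B3LYP-D3(BJ)/def2-SVP as the reference, PBE0-D3(BJ)/def2-SVP//B3LYP-D3(BJ)/def2-SVP gives a barrier, counted from the reactant at its lowest located minimum, that is 3.5 kcal/mol higher, in electronic energy in the gas phase.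

And M06-2X/6-31G(d), which brings both a new name and a new basis set? Here the saddle point has a barrier that comes to 9.8 kcal/mol in electronic energy above the reactant at its lowest located minimum at M06-2X/6-31G(d)//B3LYP-D3(BJ)/def2-SVP in the gas phase. Beside that barrier comes a reaction energy that comes to -33.8 kcal/mol in electronic energy between the separate, relaxed molecules of the two sides at M06-2X/6-31G(d)//B3LYP-D3(BJ)/def2-SVP in the gas phase. With B3LYP-D3(BJ)/def2-SVP as the reference, M06-2X/6-31G(d)//B3LYP-D3(BJ)/def2-SVP gives a barrier, counted from the reactant at its lowest located minimum, that is 1.9 kcal/mol higher, in electronic energy in the gas phase.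

One level remains, ωB97X-D/def2-TZVP. What does it assign to the same saddle point and the same minima? The computed step has a barrier that comes to 10.2 kcal/mol in electronic energy above the reactant at its lowest located minimum at ωB97X-D/def2-TZVP//B3LYP-D3(BJ)/def2-SVP in the gas phase. Its products come with a reaction energy that comes to -39.5 kcal/mol in electronic energy between the separate, relaxed molecules of the two sides at ωB97X-D/def2-TZVP//B3LYP-D3(BJ)/def2-SVP in the gas phase. With B3LYP-D3(BJ)/def2-SVP as the reference, ωB97X-D/def2-TZVP//B3LYP-D3(BJ)/def2-SVP gives a barrier, counted from the reactant at its lowest located minimum, that is 2.3 kcal/mol higher, in electronic energy in the gas phase.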